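At the reactant end of the path stand two separate molecules, and neither of them holds a ring. The step as drawn is `CC(=O)[CH:3]=[N+:7]=[N-:8].CCC(=O)[C:4](C)=[CH2:5]>>CCC(=O)[C@:4]1(C)[N:8]=[N:7][C@@H:3](C(C)=O)[CH2:5]1`. The step drawn here, read from left to right, is a 1,3-dipolar cycloaddition of a diazo compound to an alkene.

In the diazo compound, C3 carries one hydrogen and an acetyl group and is joined by a double bond to N7. N7 bears the formal positive charge and is joined by a double bond to the terminal N8, which bears the formal negative charge. The diazo compound thus offers two ends, C3 and N8, with N7 between them. Its partner is a ketone with an alkene beside the carbonyl group: C4 bears a methyl group and a propanoyl group, and a double bond joins it to C5, a methylene end.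

Setting the two sides of the drawing against each other fixes the bonds. Two bonds form, C3-C5 and N8-C4. As drawn, C3-N7 drops to a single bond, and C5-C4 drops to a single bond. The product holds a ring of five atoms, which runs from C3 through N7 and N8 to C4, then through C5 and back to C3. C3 keeps its acetyl group and its hydrogen, C4 keeps its methyl and propanoyl groups, and C5 stands in the ring as a methylene group between them.

Energies and bond orders now enter from the calculation. Energies are given in electronic energy at B3LYP-D3(BJ)/def2-SVP in the gas phase and a barrier is counted from the complex of the two partners, unless something else is named. Likewise, the bond orders are of Wiberg's kind, in the IAO basis.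

The atoms to look at are C3 and C5, and N8 and C4, the pairs that the new bonds join. 3% of the way along the stretch of the path in which the bonds change, the electronic energy at B3LYP-D3(BJ)/def2-SVP in the gas phase lies 11.1 kcal/mol above the complex of the two partners; C3-C5 measures 2.58 Å (bond order 0.07), N8-C4 measures 2.64 Å (0.04).

How high does the path climb from the complex of the two partners? The calculation arrives at a barrier of 21.1 kcal/mol above the complex of the two partners, in electronic energy at B3LYP-D3(BJ)/def2-SVP in the gas phase. A second level on the same geometry gives a barrier of 22.7 kcal/mol above the complex of the two partners, in electronic energy at ωB97M-V/def2-TZVP//B3LYP-D3(BJ)/def2-SVP in the gas phase.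

Where on the path does this transition state lie? The transition state lies at 38% of the stretch of the path in which the bonds change.

How far have the forming bonds changed at that point? At the transition state the two forming bonds stand, on average, at 35% of their change in bond order; under 40% counts as early and over 60% as late, so it is early; the per cent of the stretch measures something else, the place on the way. The path has a single stage.

The atoms to look at next are once more C3 and C5, and N8 and C4. 73% of the way along the stretch of the path in which the bonds change, the electronic energy at B3LYP-D3(BJ)/def2-SVP in the gas phase lies 3.3 kcal/mol above the complex of the two partners; C3-C5 measures 1.63 Å (bond order 0.90), N8-C4 measures 1.99 Å (0.62). From the point at 73% of that stretch the energy has 19.4 kcal/mol yet to fall to the minimum at the product end of the path. The step as a whole has a reaction energy of -16.1 kcal/mol between the minima at the two ends of the path, in electronic energy at B3LYP-D3(BJ)/def2-SVP in the gas phase. On the same geometries the more reliable ωB97M-V/def2-TZVP gives this step a reaction energy of -23.5 kcal/mol.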